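Which bonds have to be made and broken in `CC(C)(C)O[C:4](=[CH2:8])[CH2:9][Se@@:6](C)=[O:5]>>CC(C)(C)O[C:4]([CH2:8][O:5][Se:6]C)=[CH2:9]`, and what does each side of this step look like?

The bond to be made is C8-O5, and the bond to be broken is C9-Se6. The step drawn here, read from left to right, is a [2,3]-sigmatropic rearrangement of an allylic sulfoxide or selenoxide (the Mislow-Evans type).

On the left stands an allylic selenoxide. Its selenium, Se6, is drawn as a stereocentre and carries a methyl group, the doubly bonded oxygen O5 and the methylene carbon C9. C9 is joined to C4, which bears a tert-butoxy group through its oxygen and a double bond to the methylene end C8.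

On the right stands an open-chain molecule in which C8 is a methylene carbon bonded to O5, O5 is bonded to Se6, and Se6 carries the methyl group; selenium is drawn here with no stereocentre. C4 bears the tert-butoxy group and a double bond to C9, now the methylene end.

Three further bonds change as drawn. C4-C9 rises to a double bond, C8-C4 drops to a single bond, and Se6-O5 drops to a single bond.

All energies are electronic energies in the gas phase; the geometries come from B3LYP-D3(BJ)/def2-SVP and stay the same at both levels; a reaction energy is the difference between the reactant and the product, each at its lowest located minimum. From B3LYP-D3(BJ)/def2-SVP to ωB97M-V/def2-TZVP this step's reaction energy goes from -16.8 kcal/mol to -12.8 kcal/mol: a shift of +4.0 kcal/mol. For this class (139 counted steps), shifts run from +2.1 kcal/mol to +10.7 kcal/mol in eight cases of ten, with a median of +8.8 kcal/mol; this step, one of those counted, lies inside that span. With a further step of this class in hand, add 8.8 kcal/mol to its reaction energy at B3LYP-D3(BJ)/def2-SVP to estimate the one at ωB97M-V/def2-TZVP; 6.7 kcal/mol is the margin, as far as that span reaches from the median; that margin is on the change of level alone. On this step: -16.8 kcal/mol plus 8.8 kcal/mol gives -8.0 kcal/mol; the value computed at ωB97M-V/def2-TZVP is -12.8 kcal/mol, 4.8 kcal/mol away, inside the margin.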